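Let us put the two reactants on the board and read what is drawn. The first is `C[C:5]1(C)O[C:7]1(O)[OH:8]`. It holds a ring of three atoms: C5, an oxygen, and C7. C5 carries two methyl groups. C7 carries two hydroxyl groups, and one of them is O8 with its hydrogen H8. The second reactant is ethene, `[CH2:3]=[CH2:9]`, with the two methylene ends C3 and C9 and nothing else on them.

Now the product, `C[C:5](C)(O[C:7](O)=[O:8])[CH2:9][CH3:3]`. C5 keeps its methyl groups and its oxygen, and it is now joined to C9. So C5-C9 forms, and C5-C7 breaks, which opens the small ring. At the other end of the ethene, C3-H8 forms and O8-H8 breaks. C7-O8 rises to a double bond, and C9-C3 drops to a single bond. What was an ethene is an ethyl group on C5, and C7 ends as the carbon of a carbonic acid monoester.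

We follow the reacting atoms round: C5, C9, C3, H8, O8, C7, and back to C5. At the saddle point these reacting atoms form a ring of six atoms.

How high is the barrier for such a step? And how does the number differ from one level to another, when every structure stays as it was optimised? Before any energy goes on the board we fix our convention: the level is B3LYP-D3(BJ)/def2-SVP in the gas phase and the energies are given in electronic energy, unless something else is named; a barrier is counted from the separated molecules.

Starting at the geometry's own level, the step has a barrier in electronic energy above the separated molecules at B3LYP-D3(BJ)/def2-SVP in the gas phase that comes to 34.2 kcal/mol. What does the dispersion term contribute to that number? With the term left out, the calculation gives a barrier in electronic energy above the separated molecules at B3LYP/def2-SVP//B3LYP-D3(BJ)/def2-SVP in the gas phase that comes to 41.1 kcal/mol. Written as a difference, at B3LYP-D3(BJ)/def2-SVP, in electronic energy, the D3(BJ) dispersion term lowers the barrier, counted from the separated molecules, by 6.9 kcal/mol.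

Next we take the two levels with the triple-zeta basis set, each as a single point. One of them yields a barrier in electronic energy above the separated molecules at M06-2X/def2-TZVP//B3LYP-D3(BJ)/def2-SVP in the gas phase that comes to 42.4 kcal/mol. Set against our starting level, in electronic energy in the gas phase, the change from B3LYP-D3(BJ)/def2-SVP to M06-2X/def2-TZVP//B3LYP-D3(BJ)/def2-SVP raises the barrier, counted from the separated molecules, by 8.2 kcal/mol. For the remaining level we write down a barrier in electronic energy above the separated molecules at ωB97M-V/def2-TZVP//B3LYP-D3(BJ)/def2-SVP in the gas phase that comes to 43.2 kcal/mol. Here, in electronic energy in the gas phase, the change from B3LYP-D3(BJ)/def2-SVP to ωB97M-V/def2-TZVP//B3LYP-D3(BJ)/def2-SVP raises the barrier, counted from the separated molecules, by 9.0 kcal/mol.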